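The structure is `[nH]1c2c(c[c:5]([cH:4]c2)[NH:6][C:1](=[O:3])[CH2:7][C@]2(O)CC[C@H](CC2)Cc2ccc(c(F)c2)F)oc1=O`. At one end, a difluorophenyl ring hangs through a methylene group from a cyclohexane ring. The ring carbon opposite that point bears a hydroxyl group and the methylene carbon C7. C7 joins the carbonyl carbon C1, which carries O3 and is bonded to N6. N6 holds H6 and the aromatic carbon C5, a member of a benzene ring. That benzene ring is fused to an oxazolone ring, which contains a ring oxygen, a ring nitrogen bearing hydrogen, and a carbonyl group. A neural network potential named OrbMol v2 produced both energies and geometries. The moving part is C1-N6, with O3 and C7 on its carbon end and H6 and C5 on its nitrogen end. No bond forms or breaks: this is a rotation about the carbon-nitrogen bond of an N-aryl amide. The drawing leaves several questions open. Which group on N6 lies on the side of O3 at each end of the path? How do the two groups on N6 stand at the top of the path? Does C1-N6 stretch, and does C1-O3 respond? Does N6 pucker on the way? What else turns along with the axis, and what energy does the passage take?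

C5 and H6 trade places: C5 is on the side of O3 in the form it leaves, H6 in the form it reaches. At the saddle point the torsion angle O3-C1-N6-H6 comes to 68°; it is about 180° in the form it leaves and about 5° in the form it reaches. The torsion angle O3-C1-N6-C5 goes from about 0° in the form it leaves to -60° at the transition state and to about 180° in the form it reaches. At the saddle point both groups on N6 lean toward O3, one on each face of the carbonyl plane. C1-N6 runs from 1.37 Å in the form it leaves to 1.45 Å at the saddle and to 1.37 Å in the form it reaches. C1-O3 comes to 1.20 Å in the transition state, against 1.22 Å in the form it leaves and 1.22 Å in the form it reaches. The angle sum at N6 moves from 360° through about 340° in the transition state to 360°. The twist about N6-C5 (zero when flat) moves from about 0° through about 35° at the saddle to about 85°. A turn about C1-C7 comes with the motion, and the group joined through N6-C5 turns as well. The zero is the starting minimum, in gas-phase electronic energy. The passage crosses a saddle point 15.8 kcal/mol above the start. The path was traced from one starting conformer. The end lies 1.9 kcal/mol above the start. The potential was fitted to ωB97M-V/def2-TZVPD. The form it reaches faces a return barrier of 13.9 kcal/mol. Just one of the two paths over the top was followed.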